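Two groups stand at the ends of a three-carbon chain in this case: a dimethylboryl group at one end and a para-chlorophenyl ring at the other, as drawn in `C[B:1](C)[CH2:7]/[CH:4]=[CH:5]/c1ccc(Cl)cc1>>C[B:1](C)[C@H:5](c1ccc(Cl)cc1)[CH:4]=[CH2:7]`. The step drawn here, read from left to right, is a 1,3-borotropic shift of an allylboron compound.

The reactant is a triorganoborane: B1 bears two methyl groups and the methylene carbon C7. C7 is bonded to C4, and C4 is joined by a double bond to C5. C4 and C5 each carry one hydrogen, and C5 also carries the aryl ring, whose chlorine stands para to the point of attachment. The double bond is drawn trans, with C7 and the aryl ring on opposite sides of it. Neither molecule carries a formal charge, and boron has three carbon neighbours on both sides of the arrow.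

Four bonds change, all of them within the chain or between the chain and boron. The B1-C5 bond forms and the B1-C7 bond breaks. C7-C4 rises to a double bond, and C4-C5 drops to a single bond. The two methyl groups remain on B1, and the aryl ring remains on C5 with its chlorine in place.

New in the product is a vinyl group, made up of C4 and C7, with C7 now a terminal methylene end. C5 bears boron, the aryl ring, the vinyl group and one hydrogen. These are four different substituents, and C5 is a stereocentre, drawn as one configuration.

Gas phase, electronic energies, barriers from the reactant at its lowest located minimum; the geometries come from B3LYP-D3(BJ)/def2-SVP. From B3LYP/def2-SVP to B3LYP-D3(BJ)/def2-SVP this step's barrier goes from 18.7 kcal/mol to 16.3 kcal/mol: by -2.4 kcal/mol. That move has a median of -2.5 kcal/mol in its class (87 steps computed alike) and runs from -3.1 kcal/mol to -1.6 kcal/mol in eight of ten: this step lies inside that span. In eight of ten or more of these steps the class's median, added to the barrier at B3LYP/def2-SVP, gave the barrier at B3LYP-D3(BJ)/def2-SVP to within 0.9 kcal/mol: on a next step of the class computed alike allow for that much. For this step the sum is 16.2 kcal/mol and the barrier at B3LYP-D3(BJ)/def2-SVP 16.3 kcal/mol: 0.1 kcal/mol apart, within the allowance; without the median added the miss is 2.4 kcal/mol; this step is one of the 87 steps counted.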